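The bonds to be made and broken in `CO/[C:9]([CH:8]=[CH2:6])=[CH:5]\COC/[CH:3]=[CH:1]/C(F)(F)F>>CO[C:9]1=[CH:8][CH2:6][C@@H:1](C(F)(F)F)[C@@H:3]2COC[C@H:5]12` all lie between carbon atoms: C6-C1 and C5-C3 form, and no atom leaves the molecule. The reactant is an open chain with three carbon-carbon double bonds and an ether oxygen in its middle. At one end lies the diene, running from C6 through C8 and C9 to C5, with C6 as a methylene end and a methoxy group on C9. At the other end lies the alkene, C3 and C1, and the trifluoromethyl group stands on C1. The tether runs from C5 through a methylene group, the oxygen and a second methylene group to C3. C6-C8, C9-C5 and C1-C3 each drop to a single bond, and C8-C9 rises to a double bond. The product carries two new rings: a six-membered ring of carbon atoms and a five-membered ring that holds the ether oxygen. C5 and C3 each now bear a hydrogen and a methylene group of the tether, C1 bears a hydrogen and the trifluoromethyl group, C6 is a ring methylene, and the methoxy group stands on the double-bond carbon C9.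

We have computed 53 reactions of this reaction's class ourselves and counted them into a card (the numbers of one class's reactions, counted together); as drawn, each of them is an intramolecular Diels-Alder reaction; they all start from a triene whose diene and alkene are joined by an ether tether; where a reaction has more than one path, the card counts the one that gives a cis ring fusion. The setting: electronic energy, ωB97M-V/def2-TZVP//B3LYP-D3(BJ)/def2-SVP, the gas phase; a barrier is measured from the minimum at the reactant end of the path. The barriers on the card centre on a median of 22.0 kcal/mol and, for eight of ten, stay between 20.1 kcal/mol and 26.0 kcal/mol. The card checks itself: one member is left out and estimated by the median of the rest, and so each in turn; the mean miss is 2.1 kcal/mol, and for 68% of the members the estimate comes within two kcal/mol. Estimated from the other members alone, this reaction's barrier is 21.9 kcal/mol. For this reaction the calculation gives a barrier of 22.8 kcal/mol. Of the card's barriers eight in ten fill a range, and this one lies inside it. By 0.9 kcal/mol the estimate is too low: a miss smaller than the card's mean error, 2.1 kcal/mol. For the two forming bonds the card keeps two counts: one of the shorter and one of the longer in each reaction; at the saddle point, the card has the shorter forming bond (C5-C3 here) between 2.12 Å and 2.23 Å in eight of ten reactions and estimates 2.18 Å; calculated: 2.21 Å; the card has the longer forming bond (C6-C1 here) between 2.26 Å and 2.42 Å in eight of ten reactions and estimates 2.33 Å; calculated: 2.38 Å.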